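Which bonds have to be made to turn an open azide and an alkene into a ring, and what does that cost? Start with names: partner A is `N#CC[N:6]=[N+:9]=[N-:8]`, which bears N6, N8 and N9, and partner B is `[CH2:4]=[C:7](C)OC`, which bears C4 and C7.

The whole change is `N#CC[N:6]=[N+:9]=[N-:8].CO[C:7](C)=[CH2:4]>>CO[C@:7]1(C)[N:8]=[N:9][N:6](CC#N)[CH2:4]1`. Reading the drawn structures: N6 is the azide nitrogen that carries the cyanomethyl group, N9 is the central nitrogen with the formal positive charge, N8 is the terminal nitrogen with the formal negative charge. On the alkene, C4 is the unsubstituted methylene end, and C7 carries both a methyl group and a methoxy group. The product `CO[C@@:7]1(C)[CH2:4][N:6](CC#N)[N:9]=[N:8]1` is a ring of five atoms. To get there N6-C4 forms and N8-C7 forms. C4-C7 drops to a single bond. N6-N9 drops to a single bond as well. The substituted nitrogen ends up on the methylene carbon and the terminal nitrogen on the carbon with the two substituents.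

Questions to carry forward. How close are the two ends at the saddle point? Is one new bond further along than the other? Which partner passes electrons to which? What does bending each partner cost?

Geometry to begin with. The reacting atoms form a ring of five atoms at the transition state, and in the optimised structure N6-C4 at the transition state, 2.15 Å, is shorter than N8-C7, 2.24 Å. For scale, the finished ring has N6-C4 measuring 1.46 Å at the product end of the path and N8-C7 measuring 1.50 Å.

How far has each new bond come? One convention to begin with: by bond order is meant the Wiberg bond order in the IAO basis, by charge the IAO charge, at B3LYP-D3(BJ)/def2-SVP. On that measure N6-C4 has covered 34% of the way to its product bond order at the transition state, and N8-C7 has covered 31% of the way to its product bond order. The verdict of the calculation is that at the transition state, N6-C4 and N8-C7 are about equally far along. As for where this lies between the two sides, the saddle point is early, and the path runs in one stage.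

Direction of electron flow next. For the frontier orbitals, the gap from the HOMO of partner A to the LUMO of partner B at B3LYP-D3(BJ)/def2-SVP, 8.7 eV, is larger than the gap from the HOMO of partner B to the LUMO of partner A at B3LYP-D3(BJ)/def2-SVP, 4.4 eV. For the charges of the fragments, partner A has taken up 0.13 e of charge at the transition state.

Now energies, with the convention stated once: barriers are counted from the separated molecules; unless something else is named they are given in electronic energy, in the gas phase, at ωB97M-V/def2-TZVP//B3LYP-D3(BJ)/def2-SVP. What does the bending cost? Splitting the saddle point into its two fragments, the electronic distortion energy of partner A at B3LYP-D3(BJ)/def2-SVP in the gas phase, 22.9 kcal/mol, is larger than that of partner B, 12.3 kcal/mol. Set against that cost is an electronic interaction energy of -16.8 kcal/mol between the two distorted partners at the transition state at B3LYP-D3(BJ)/def2-SVP in the gas phase.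

How high is the climb? The computed answer is a 25.4 kcal/mol barrier in electronic energy above the separated molecules at ωB97M-V/def2-TZVP//B3LYP-D3(BJ)/def2-SVP in the gas phase. And where does the step end? The ring closure finishes with a -31.3 kcal/mol reaction energy in electronic energy between the separate, relaxed molecules of the two sides at ωB97M-V/def2-TZVP//B3LYP-D3(BJ)/def2-SVP in the gas phase.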